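Which groups sit on the reacting atoms? In `C[S@:3](=[O:2])[S:4][CH:9](c1ccncc1)c1ccncc1>>C[S:3][OH:2].c1cc([C:9](c2ccncc2)=[S:4])ccn1`, S3 carries a methyl group, a double bond to O2 and a single bond to S4, and it is a stereocentre as drawn. C9, the other neighbour of S4, carries H9 and two pyridine rings, each joined through the ring carbon opposite its nitrogen. Neither ring nitrogen is bonded to a reacting atom.

As drawn, from left to right, this step is a syn elimination of a thiosulfinate over five centres, giving a thiocarbonyl compound and a sulfenic acid.

Which atoms make up the reacting centre? They are O2, S3, S4, C9 and H9. At the saddle point these reacting atoms form a ring of five atoms, with H9 as the link between C9 and O2.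

Which bonds change? H9-C9 breaks and H9-O2 forms, which hands H9 from carbon to oxygen. S4-S3 breaks, which parts the molecule into two. C9-S4 rises to a double bond, and S3-O2 drops to a single bond.

What is new in the products? In the sulfenic acid `C[S:3][OH:2]`, O2 bears the former H9, and S3 bears no second sulfur. In the thiocarbonyl compound `[S:4]=[C:9](c1ccncc1)c1ccncc1`, C9 bears no hydrogen, and S4 is bonded to C9 alone.

Both barriers count from the reactant at its lowest located minimum, at B3LYP-D3(BJ)/def2-SVP, with geometries and harmonic frequencies of that level, as an ideal gas at 298.15 K and 1 atm; in this class one molecule passes through the saddle point. Three terms lead from the electronic barrier to the free energy of activation: zero-point energy, thermal enthalpy, and minus the temperature times the entropy, each as a change. The electronic barrier of this step, 12.7 kcal/mol, becomes 8.7 kcal/mol in free energy: the correction amounts to -4.0 kcal/mol. The entropy term alone comes to -0.2 kcal/mol: a single molecule keeps its translation and nearly all its rotation on the way to the saddle point. Counted over 32 of the class's steps, the correction has a median of -3.3 kcal/mol; the middle four fifths reach from -3.8 kcal/mol to -2.8 kcal/mol; the step told here lies under that range. A margin of 0.5 kcal/mol around the electronic barrier less 3.3 kcal/mol took in at least four in five of these steps: keep it for a further step. 12.7 kcal/mol less 3.3 kcal/mol leaves 9.4 kcal/mol; computed: 8.7 kcal/mol; the gap, 0.7 kcal/mol, lies outside the margin. Oxidised sulfur needs a larger basis than def2-SVP. With the geometries unchanged, a better level, ωB97M-V/def2-TZVP, gives this step an electronic barrier of 23.2 kcal/mol.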